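Question: for the addition of ethane `CC` to the isocyanate `CC(C)(N)N=C=O`, giving the amide `CCC(=O)NC(C)(C)N`, how high is the barrier, how long are the changing bonds at the saddle point, and where does the saddle point stand between the two sides?

The forecaster pictured a single four-centred transition state on seeing the two molecules. It reasoned that nothing on the ethane carbon would help. The forecaster judged the carbon-hydrogen bond of ethane to be strong and unpolarised. It thought the neighbouring methyl group could steady a developing partial charge only slightly. In the forecaster's view the isocyanate carbon would be the electrophilic site and the nitrogen an acceptable place for the hydrogen. The forecaster argued that a four-membered arrangement should give poor orbital overlap, so the barrier was expected to be beyond what any thermal process tolerates. It reasoned that the product should be the more stable side, which would pull the transition state toward the reactants. The forecaster concluded that the height of the barrier would nevertheless force real progress in the bond changes, so the guess was a central transition state. On the lengths, it expected a clearly stretched carbon-hydrogen bond and a new carbon-carbon bond that would be long but engaged.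

Now the structures as drawn, in the labelled reaction `CC(C)(N)[N:8]=[C:6]=O.C[CH3:1]>>CC(C)(N)[NH:8][C:6](=O)[CH2:1]C`. In the reactants H1 is bonded to C1 of ethane, and C6 is the middle carbon of the isocyanate group, doubly bonded to N8. In the product C1-C6 is a new bond, N8-H1 is a new bond, and C1-H1 is lost. The reacting atoms C1, H1, N8 and C6 make up a ring of four atoms at the transition state.

The calculation gives, for the geometry of that ring, lengths of 1.97 Å for C1-C6 and 1.35 Å for N8-H1 and 1.36 Å for C1-H1 at the transition state. How far each bond has changed needs a definition: the bond orders are of Wiberg's kind, in the IAO basis and the charges are IAO charges, at B3LYP-D3(BJ)/def2-SVP on the data set's geometries. The calculation assigns a bond order of 0.43 for C1-C6 at the transition state, a bond order of 0.35 for N8-H1 and a bond order of 0.34 for C1-H1. The isocyanate bond within the ring shows a bond order of 1.53 for N8-C6. On the shares of change: C1-C6 has made 45% of its change in bond order, and N8-H1 has made 39% of its change in bond order. For the bond to hydrogen on the ethane side, C1-H1 has made 64% of its change in bond order. On the two bonds to H1: at the transition state, C1-H1 is further along than N8-H1. Over the whole ring, the three forming and breaking bonds have made 50% of their change in bond order on average at the transition state. The charges in the ring come out as -0.43 e on C1, 0.31 e on H1 and -0.45 e on N8, and the calculation puts 0.47 e on C6.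

The energies come next, and a convention goes with them: what follows is electronic energy at B3LYP-D3/TZVP in the gas phase wherever nothing else is named, with each barrier counted from the separate reactants, each as the data set optimised it on its own. The saddle point and the energies, at B3LYP-D3/TZVP, come from the RGD1 data set, which assigned the saddle point to this reaction with a trained classifier and reports no path followed from it at a DFT level; ours, on the data set's geometries, are the bond orders and charges, at B3LYP-D3(BJ)/def2-SVP. For the forward direction the calculation gives a barrier in electronic energy at B3LYP-D3/TZVP in the gas phase (above the separate reactants, each as the data set optimised it on its own) that comes to 69.7 kcal/mol. Between the two sides it gives a reaction energy in electronic energy at B3LYP-D3/TZVP in the gas phase (between the molecules of the two sides, each as the data set optimised it on its own) that comes to -14.0 kcal/mol. For the way back it gives a reverse barrier of 83.7 kcal/mol in electronic energy at B3LYP-D3/TZVP in the gas phase (above the product as the data set optimised it on its own).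

The verdicts, item by item. On the barrier: the blind forecast of 58.0 kcal/mol for the barrier in electronic energy at B3LYP-D3/TZVP in the gas phase (above the separate reactants, each as the data set optimised it on its own) was 11.7 kcal/mol too low. On the new carbon-carbon bond: the blind forecast of 2.15 Å for C1-C6 at the transition state was 0.18 Å too long. On the bond from carbon to hydrogen: the forecast of 1.45 Å for C1-H1 was 0.09 Å too long, which counts as a hit. On the place of the saddle point between the two sides: the blind forecast that the transition state would be central holds: the transition state is central.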